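`COC(=O)[N-:1]/[N+:7](C)=[N:4]/C.c1cc([C:2]#[CH:6])co1>>COC(=O)[N:1]1[N:7](C)[N:4](C)[CH:6]=[C:2]1c1ccoc1`

`COC(=O)[N-:1]/[N+:7](C)=[N:4]/C.c1coc([C:2]#[CH:6])n1>>COC(=O)[N:1]1[N:7](C)[N:4](C)[CH:6]=[C:2]1c1ncco1`

The two reactions shown share their class: either one, taken from left to right as drawn, is a 1,3-dipolar cycloaddition of an azimine to an alkyne.

Both the 3-furyl member and the oxazol-2-yl member have the same azimine on the left-hand side: a chain of three nitrogen atoms in which N1 carries the methoxycarbonyl group and a formal negative charge, N7 carries a methyl group and a formal positive charge, and N4 carries a methyl group and is double-bonded to N7. Beside it stands an alkyne, with C2 triple-bonded to C6 and a hydrogen on C6. The right-hand side of each reaction is one molecule, in which N1, N7, N4, C6 and C2 form a ring of five atoms. That ring has two bonds absent from the left-hand side: N4-C6 and N1-C2. N4-N7, double on the left-hand side, is single on the right-hand side, and C6-C2, triple on the left-hand side, is double on the right-hand side. The two formal charges are gone, and no connection between atoms of the left-hand side is lost.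

The one group that is changed is the ring on C2, an atom whose bonds change; it stands on C2 on both sides. In the 3-furyl member that ring is a furan, and the ring oxygen lies one atom away from the carbon bonded to C2. In the oxazol-2-yl member it is an oxazole, and the carbon bonded to C2 stands between the ring oxygen and the ring nitrogen.

The four numbers rest on the structures optimised at B3LYP-D3(BJ)/def2-SVP, on which the harmonic frequencies are computed at the same level; either member's reaction energy is a difference between the separate, relaxed molecules of the two sides: right-hand side less left-hand side; lower means more negative or less positive, and a lower member is named only where the two differ by more than 1.0 kcal/mol; the four reaction energies are computed at B3LYP-D3(BJ)/def2-SVP for the gas phase; the conditions behind a free energy are an ideal gas at 1 atm for each molecule, and 298.15 K; two molecules end as one in both reactions: translation and rotation are given up for vibration, a loss of entropy that the free energy counts and the electronic energy does not.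

In electronic energy the 3-furyl member shows a reaction energy of -63.3 kcal/mol, the oxazol-2-yl member one of -66.4 kcal/mol: a difference of 3.1 kcal/mol, and the oxazol-2-yl member lies lower.

In free energy, -45.7 kcal/mol is computed as the reaction energy of the 3-furyl member, -48.5 kcal/mol as that of the oxazol-2-yl member, so that the oxazol-2-yl member lies 2.8 kcal/mol lower.

The difference, the oxazol-2-yl member's reaction energy less the 3-furyl member's, is itself a reaction energy: that of a formal exchange, the oxazol-2-yl member's reaction run forwards and the 3-furyl member's run backwards.

The shifts from electronic energy to free energy are +17.6 kcal/mol (the 3-furyl member) and +17.9 kcal/mol (the oxazol-2-yl member): the difference goes from -3.1 kcal/mol to -2.8 kcal/mol, a change of 0.3 kcal/mol.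

The count for this class covers 570 pairs built from 377 reactions: a reaction energy shifts by 17.1 kcal/mol in the median, a difference by 0.7 kcal/mol (sizes only); eight in ten differences change by 1.3 kcal/mol at most; 447 pairs can be ranked in electronic energy, and in free energy the ranking is unchanged in 418, reversed in 1 and lost, as too close, in 28; this pair is part of that count.

If a further pair from the class is to be judged, carry the difference in electronic energy over unchanged; eight times out of ten the difference in free energy lies within 1.3 kcal/mol of that; the ranking is kept in 418 of 447 ranked pairs; single reaction energies are shifted at least twice as much, 17.1 kcal/mol against 0.7 kcal/mol in the median; the 1.3 kcal/mol reflects how the differences scatter, not how accurate the harmonic treatment is.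

The rule, applied to this pair, misses by 0.3 kcal/mol, within the 1.3 kcal/mol allowed; in electronic energy as in free energy, the lower reaction energy belongs to the oxazol-2-yl member.

How often such an estimate holds was counted on some computed cases of the class; for further cases it may hold less often.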